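Take the reaction as drawn, `CC[C:4]#[N+:3][N-:5][CH:6]=[CH2:1]>>CC[C:4]1=[N:3][N:5]=[CH:6][CH2:1]1`, and read the groups at its two ends: an ethyl group sits on C4, and C1 is a terminal methylene, with C6 next to it carrying one hydrogen. As drawn, from left to right, this step is a 1,5-electrocyclisation of an N-vinyl nitrile imine. What do you have on the left? An open chain, `[CH2:1]=[CH:6][N-:5][N+:3]#[C:4]CC`, in which a triple bond joins C4 and N3, a double bond joins C6 and C1, N3 bears the positive formal charge and N5 the negative one. And on the right? You have `CC[C:4]1=[N:3][N:5]=[CH:6][CH2:1]1`, a neutral five-membered ring with two neighbouring nitrogens. Which bond is new? C4-C1 forms, tying the ethyl-bearing carbon to the methylene end and closing the ring. Which bonds are gone? No pair of atoms comes apart as drawn; what goes is bond multiplicity. C6-C1 drops to a single bond. N5-C6 rises to a double bond. C4-N3 goes from triple to double. Both formal charges are gone on the product side.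

A single level serves throughout, B3LYP-D3(BJ)/def2-SVP in the gas phase, for geometries and harmonic frequencies too; the two reaction energies told here are taken between the reactant and the product, each at its lowest located minimum, as the product side's energy less the reactant side's; throughout this class one molecule becomes another; 298.15 K, every species an ideal gas at 1 atm. The correction of this step is +3.2 kcal/mol: its reaction energy is -37.9 kcal/mol in electronic energy and -34.7 kcal/mol in free energy. The correction splits into +0.5 kcal/mol from zero-point energy and thermal enthalpy and +2.7 kcal/mol from the entropy term. Leaving the class aside and counting all 14,077 computed steps in which one molecule becomes another, none larger than 26 non-hydrogen atoms, the corrections have their median at 0.0 kcal/mol; -1.7 kcal/mol to +2.8 kcal/mol holds four in five; so a step of no known class is estimated by its electronic reaction energy unchanged, with 2.8 kcal/mol as the margin. Counting this class alone, 133 steps give a median correction of +3.5 kcal/mol, four in five between +2.4 kcal/mol and +4.0 kcal/mol; the step told here stands inside that range. The reaction energy in free energy of a further step of this class is estimated by its electronic reaction energy plus 3.5 kcal/mol, the margin being 1.1 kcal/mol (how far that range reaches from its median); the margins told here describe the correction's spread, not the reaction energy's accuracy. Here the rule by the count of molecules leaves -37.9 kcal/mol as it stands, and the calculation gives -34.7 kcal/mol: a gap of 3.2 kcal/mol, outside that rule's margin of 2.8 kcal/mol. By the class's rule the estimate is -37.9 kcal/mol plus 3.5 kcal/mol, or -34.4 kcal/mol: a gap of 0.3 kcal/mol to the computed -34.7 kcal/mol, inside that rule's margin of 1.1 kcal/mol; here the class's rule comes nearer. B3LYP-D3(BJ)/def2-SVP puts this step's electronic reaction energy too high: on the same geometries ωB97M-V/def2-TZVP gives -49.9 kcal/mol.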